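What happens to the bonds in the step `CN(C)C(=O)[C@H:5]1[CH2:3][C:8](=O)[CH2:7]1>>CN(C)C(=O)[CH:5]=[CH2:7].O=[C:8]=[CH2:3]`, and how high is its barrier?

Two bonds have to break, C3-C5 and C7-C8, and two others, C3-C8 and C5-C7, rise to double bonds. Every one of these four joins two ring atoms of the reactant.

The reactant `CN(C)C(=O)[CH:5]1[CH2:3][C:8](=O)[CH2:7]1` is a cyclobutanone, with a four-membered ring of carbon atoms. The ring runs from C5 to C3, on to C8, on to C7 and back to C5. C8 is the carbonyl carbon, C3 and C7 are the methylene carbons bonded to it, and C5, the ring atom bonded to both methylene carbons, carries one hydrogen and the dimethylamide group. C3-C5 and C7-C8 share no atom, so the ring comes apart into two fragments of two ring carbons each: C3 with C8, and C5 with C7.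

In the one fragment C3-C8 rises to a double bond. C8 keeps its oxygen, and the fragment is the ketene `[CH2:3]=[C:8]=O`, in which C8 stands doubly bonded to both C3 and oxygen. In the other fragment C5-C7 rises to a double bond. This fragment is the unsaturated amide `[CH2:7]=[CH:5]C(=O)N(C)C`, with C7 as a terminal methylene end and C5 as the carbon that bears the dimethylamide group. That group stays on C5, and its own bonds are the same on both sides of the equation.

No hydrogen moves: C3 and C7 each leave with their two hydrogens, and C5 leaves with its one. The reactant and both products are neutral as drawn. One molecule gives two, and read from right to left the equation joins a ketene to a carbon-carbon double bond in a four-membered ring closure. All four bond changes belong to the same step, and in the optimised transition state the amide carbonyl group is s-cis to the forming C5-C7 double bond. The height of this step's barrier is a question for the calculation.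

Energies are electronic, at B3LYP-D3(BJ)/def2-SVP; the barrier is counted from the minimum at the reactant end of the path; each number in a solvent rests on single points at the gas-phase geometries and is set against the gas phase; 0.5 kcal/mol or less counts as about the same. For this step the calculation finds a barrier of 48.9 kcal/mol in the gas phase. With the conductor-like model, acetonitrile lowers the barrier by 0.3 kcal/mol; toluene lowers it by 0.2 kcal/mol: both count as about the same as in the gas phase. With SMD, acetonitrile raises the barrier by 0.5 kcal/mol; toluene raises it by 0.7 kcal/mol: the first counts as about the same as in the gas phase. For toluene SMD leaves the barrier 0.9 kcal/mol above the conductor-like model's, the larger of the two gaps between the models. By charge is meant the IAO charge. In the reactant, C3 and C7 are the ring methylene carbons, C5 is the ring carbon that bears the dimethylamide group and C8 is the carbonyl carbon; C3-C5 and C7-C8 break, and C3-C8 and C5-C7 rise to double bonds. Signs aside, the labelled atoms bear about as much charge at the transition state as at the reactant end of the path: within 0.10 e. In every 100 of the 8,461 steps computed alike whose labelled atoms bear about as much charge, signs aside, at the transition state, within 0.10 e, acetonitrile in the conductor-like model lowers the barrier in 54, raises it in 13 and leaves it about the same in 33: this step belongs to the 33 with about the same barrier; in SMD acetonitrile leaves this step's barrier about the same.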